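On seeing `[N:2]1(CCCN(CC)CC)CC/C(=C\c2ccc(OC)cc2)C1.[Cl:5][CH2:1]C(NC)=O>>CCN(CC)CCC[N@+:2]1([CH2:1]C(=O)NC)CC/C(=C\c2ccc(OC)cc2)C1.[Cl-:5]`, the forecaster thought of a neutral amine attacking a neutral alkyl chloride at C1 from the back. In kind, the step is a displacement of halide from an alkyl halide by a tertiary amine. The substrate and the chloroacetamide are both neutral, and the products are a quaternary ammonium ion and chloride. N2-C1 forms and C1-Cl5 breaks.

How high should the barrier be? The forecaster reasoned that charge must be pulled apart here with nothing to stabilise it. The forecaster reasoned that N2 would be quite nucleophilic in its five-membered ring, with its substituents tied back and its lone pair exposed. The amide carbonyl beside C1 was thought to activate that carbon by mixing its acceptor orbital with the breaking bond. The amide hydrogen on nitrogen might turn towards the departing Cl5 and help the developing chloride. The forecaster judged that the binding of the two partners to each other would raise the barrier.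

How long should the two changing bonds be at the saddle point? The forecaster pictured a late, charge-separated transition state moderated by the carbonyl. It expected C1-Cl5 to be stretched well beyond its normal length. It expected N2-C1 to be fairly close to its final length but clearly long.

What does the calculation say? The source of both geometries and energies is a neural network potential, OrbMol v2. The measure is gas-phase electronic energy, from the complex of the two partners, where nothing else is named.

How large is the barrier? This step has a barrier that comes to 30.1 kcal/mol. The blind guess of 20.0 kcal/mol for the barrier turned out 10.1 kcal/mol too low. The path began from one starting conformer.

Where do the three reacting atoms stand at the transition state? The computed geometry has N2-C1-Cl5 at 170° in the transition structure.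

What bonding do the two changing bonds retain there? GFN2-xTB gave both the charges and the Wiberg bond orders. The optimised structure carries a bond order of 0.37 for N2-C1 in the transition structure and a bond order of 0.49 for C1-Cl5.

And how long are these bonds? The two sides of the step show a C1-Cl5 separation of 1.79 Å in the path's first minimum and N2-C1 at 1.51 Å at the end of the path. Between these sides, the calculation places N2-C1 at 2.03 Å in the transition structure. The forecast of 2.00 Å for N2-C1 was 0.03 Å too short. The bond to the departing chloride comes out with a C1-Cl5 separation of 2.32 Å at the transition state. The guess of 2.40 Å for C1-Cl5 proved 0.08 Å too long. The potential stands in for ωB97M-V with def2-TZVPD.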